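Let us start with what is drawn on the board. The diene `[CH2:6]=[CH:2]/[CH:1]=[CH:3]/F` is a four-carbon chain, C3, C1, C2, C6, with a fluorine on the terminal carbon C3 and a plain methylene end at C6. The partner `CN1C(=O)[CH:5]=[CH:9]C1=O` is a five-membered imide ring with a methyl group on nitrogen, and each carbon of its double bond, C5 and C9, sits next to a carbonyl group. Two new bonds close the ring: C6-C5 forms and C3-C9 forms. Inside the diene, C2-C1 rises to a double bond, while C6-C2 drops to a single bond and C1-C3 drops to a single bond. In the imide, C5-C9 drops to a single bond. The reacting atoms form a ring of six atoms at the transition state, and its shape is endo.

How high would one put the climb from the drawing alone? The forecaster reasoned that fluorine on C3 should leave that terminus less nucleophilic. It thought the cisoid shape of the diene would carry a mild cost, and it expected a barrier above that of the unsubstituted diene with the same partner. For the reaction energy, the forecaster argued that trading two pi bonds for two sigma bonds should release much energy, and it assumed that neither the imide ring nor the fluorine would change this greatly.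

Now we need a convention for the energies: barriers are counted from the separated molecules; unless something else is named they are given in electronic energy, in the gas phase, at ωB97M-V/def2-TZVP//B3LYP-D3(BJ)/def2-SVP. For this saddle point we write on the board a barrier in electronic energy above the separated molecules at ωB97M-V/def2-TZVP//B3LYP-D3(BJ)/def2-SVP in the gas phase that comes to 13.0 kcal/mol. On the height of the climb, the blind forecast of 18.0 kcal/mol for the barrier in electronic energy above the separated molecules at ωB97M-V/def2-TZVP//B3LYP-D3(BJ)/def2-SVP in the gas phase was 5.0 kcal/mol too high. The blind forecast of -40.0 kcal/mol for the reaction energy in electronic energy between the separate, relaxed molecules of the two sides at ωB97M-V/def2-TZVP//B3LYP-D3(BJ)/def2-SVP in the gas phase was 9.2 kcal/mol too high.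

Next we ask from where we count. If the two partners are allowed to form their complex, the same saddle point carries a barrier in electronic energy above the complex of the two partners at ωB97M-V/def2-TZVP//B3LYP-D3(BJ)/def2-SVP in the gas phase that comes to 14.5 kcal/mol.

Then we keep the geometries and change the level: on the geometries optimised at B3LYP-D3(BJ)/def2-SVP, the saddle point's and those of the minima on both sides, the barrier in electronic energy above the separated molecules in the gas phase comes to 6.2 kcal/mol at B3LYP-D3(BJ)/def2-SVP, 10.5 kcal/mol at M06-2X/6-311+G(d,p), 12.2 kcal/mol at M06-2X/def2-TZVP, 10.3 kcal/mol at ωB97X-D/def2-SVP and 13.0 kcal/mol at ωB97M-V/def2-TZVP.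

The medium comes at the end of our round. For acetonitrile, going from the gas phase to the SMD (solvation model based on density) continuum model of acetonitrile at B3LYP-D3(BJ)/def2-SVP, in electronic energy, lowers the barrier, counted from the separated molecules, by 1.2 kcal/mol. For toluene, going from the gas phase to the SMD (solvation model based on density) continuum model of toluene at B3LYP-D3(BJ)/def2-SVP, in electronic energy, moves the barrier, counted from the separated molecules, by 0.1 kcal/mol, which counts as about the same.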